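`C[C:9]1=[N+:2]([O-:7])CCC1.c1cc([C:4]#[CH:3])ccn1`

One position changes across this set of cycloadditions: the group on C4 of the alkyne. Five groups are tried there: 4-pyridyl, 1,3-dioxolan-2-yl, 2-furyl, 3-furyl and (methoxycarbonyl)methyl. The other partner stays the same every time. It is a cyclic nitrone, `C[C:9]1=[N+:2]([O-:7])CCC1`, with a methyl group on C9 and a ring of five atoms made up of C9, N2 and three methylene carbons. The alkyne carries its one hydrogen on C3 and the varied group on C4. Drawn out for the 4-pyridyl member, with the reacting atoms numbered, the reaction is `C[C:9]1=[N+:2]([O-:7])CCC1.c1cc([C:4]#[CH:3])ccn1>>C[C@:9]12CCC[N:2]1[O:7][C:4](c1ccncc1)=[CH:3]2`.

Read across that drawing and the bond work is plain. C9-C3 forms and O7-C4 forms, in the same step, and this holds for every member. At the transition state the reacting atoms form a ring of five atoms: C9, N2, O7, C4 and C3. C9-N2 is drawn double in the nitrone and single in the product. C3-C4 is drawn triple in the alkyne and double in the product. As drawn, the nitrone has a plus charge on N2 and a minus charge on O7, and the product carries neither. The product is a pair of rings of five atoms that share C9 and N2, and C9 now holds the methyl group, a ring methylene, N2 and C3.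

The change sits directly on a reacting atom. C4 is the alkyne carbon that takes the new bond to O7, while C3, the carbon that takes the new bond to C9, has hydrogen on it throughout. The partners fall into two families as drawn. In three of them, `[CH:3]#[C:4]c1ccncc1`, `[CH:3]#[C:4]c1ccco1` and `[CH:3]#[C:4]c1ccoc1`, C4 is joined to a carbon of an unsaturated ring. The pyridyl ring has six atoms, with its nitrogen opposite the carbon on C4. Each furyl ring has five atoms, one of them oxygen. In the 2-furyl group the carbon on C4 stands next to that oxygen, and in the 3-furyl group one carbon lies between them. In the other two partners, `[CH:3]#[C:4]C1OCCO1` and `[CH:3]#[C:4]CC(=O)OC`, C4 is joined to a saturated carbon. In the 1,3-dioxolan-2-yl group that carbon sits between the two oxygens of a ring of five atoms. In the (methoxycarbonyl)methyl group it is a methylene that links C4 to the ester.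

Three questions are open. How high is the climb in each case? Do the two families sort the barriers? And what changes from member to member along with them?

The barrier comes first for anyone planning to run one of these. Unless something else is named, an energy here is an electronic energy at ωB97M-V/def2-TZVP on geometries from B3LYP-D3(BJ)/def2-SVP in the gas phase and a barrier is counted from the complex of the two partners. Start with the 4-pyridyl and 1,3-dioxolan-2-yl partners, one from each family as drawn. The barrier in electronic energy above the complex of the two partners at ωB97M-V/def2-TZVP//B3LYP-D3(BJ)/def2-SVP in the gas phase for the 4-pyridyl member, 19.5 kcal/mol, and that for the 1,3-dioxolan-2-yl member, 20.1 kcal/mol, are about the same. The 3-furyl partner comes in with a 20.8 kcal/mol barrier in electronic energy above the complex of the two partners at ωB97M-V/def2-TZVP//B3LYP-D3(BJ)/def2-SVP in the gas phase for the 3-furyl member. The highest barriers in electronic energy above the complex of the two partners at ωB97M-V/def2-TZVP//B3LYP-D3(BJ)/def2-SVP in the gas phase in the series are about the same: 22.7 kcal/mol for the 2-furyl member and 22.7 kcal/mol for the (methoxycarbonyl)methyl member. Across the five, the calculation finds a range of 3.2 kcal/mol between the lowest and the highest value of the barrier in electronic energy above the complex of the two partners at ωB97M-V/def2-TZVP//B3LYP-D3(BJ)/def2-SVP in the gas phase in the series.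

Now to the saddle point itself, and how far the bonds have come there. One definition is needed for that: by bond order is meant the Wiberg bond order in the IAO basis, at B3LYP-D3(BJ)/def2-SVP. The transition state is early in all five members. Take the 2-furyl and (methoxycarbonyl)methyl partners, again one from each family: on average the two forming bonds stand at 31% of their change in bond order at the transition state of the 2-furyl member, and on average the two forming bonds stand at 33% of their change in bond order at the transition state of the (methoxycarbonyl)methyl member.

What about the lengths of the new bonds? The three members with an unsaturated ring on C4 show C9-C3 measuring 2.12 Å at the transition state of the 4-pyridyl member, C9-C3 measuring 2.10 Å at the transition state of the 2-furyl member and C9-C3 measuring 2.13 Å at the transition state of the 3-furyl member. The two with a saturated carbon on C4 show C9-C3 measuring 2.19 Å at the transition state of the 1,3-dioxolan-2-yl member and C9-C3 measuring 2.16 Å at the transition state of the (methoxycarbonyl)methyl member. The other new bond is O7-C4, the one that closes on the carbon bearing the varied group. Across the members, in rising order of the length of O7-C4 at the transition state: the 1,3-dioxolan-2-yl member, 2.08 Å, and the (methoxycarbonyl)methyl member, 2.10 Å, about the same; the 3-furyl member, 2.17 Å, and the 4-pyridyl member, 2.19 Å, about the same; the 2-furyl member, 2.25 Å. Does the O7-C4 distance go along with the barrier here?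

Among the five members, in three of the five pairs that differ in both, the lower barrier in electronic energy above the complex of the two partners at ωB97M-V/def2-TZVP//B3LYP-D3(BJ)/def2-SVP in the gas phase goes with the shorter O7-C4 distance at the transition state, in the other two with the longer: the two do not go one way together; in two further pairs the barrier differs though that distance does not.

Next comes how evenly the two new bonds grow. The members with an unsaturated ring on C4 have a synchronicity of 0.82 at the transition state of the 4-pyridyl member, a synchronicity of 0.77 at the transition state of the 2-furyl member and a synchronicity of 0.87 at the transition state of the 3-furyl member. Those with a saturated carbon on C4 have a synchronicity of 0.94 at the transition state of the 1,3-dioxolan-2-yl member and a synchronicity of 0.91 at the transition state of the (methoxycarbonyl)methyl member.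

One quantity remains, the reaction energy. In rising order of the reaction energy in electronic energy between the minima at the two ends of the path at ωB97M-V/def2-TZVP//B3LYP-D3(BJ)/def2-SVP in the gas phase: the 1,3-dioxolan-2-yl member, -42.3 kcal/mol, and the 4-pyridyl member, -42.3 kcal/mol, about the same; the 3-furyl member, -40.4 kcal/mol; the (methoxycarbonyl)methyl member, -38.7 kcal/mol, and the 2-furyl member, -38.5 kcal/mol, about the same. Does the reaction energy go along with the barrier here?

Among the five members, in every pair that differs in both, the lower barrier in electronic energy above the complex of the two partners at ωB97M-V/def2-TZVP//B3LYP-D3(BJ)/def2-SVP in the gas phase goes with the lower reaction energy between the minima at the two ends of the path.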